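How high is the barrier of the step `CO[C@H:3]1[CH:8]=[C:1](c2ccccn2)[C:9]1=O>>CO/[CH:3]=[CH:8]\[C:1](c1ccccn1)=[C:9]=O`, and what exactly does that one word stand for?

C3 carries the methoxy group and a hydrogen, and it is bonded to C8 and to the carbonyl carbon C9. C1 carries the pyridine ring, attached through the ring carbon next to the nitrogen, and it is doubly bonded to C8, which carries a hydrogen. C1 is also bonded to C9, so C3, C8, C1 and C9 make up a four-membered ring with the carbonyl group in it. On the right of the arrow that ring is gone: C9-C3 breaks, C9-C1 rises to a double bond, C8-C3 rises to a double bond and C1-C8 drops to a single bond. The step drawn here, read from left to right, is an electrocyclic ring opening of a cyclobutenone to a vinylketene.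

Three things remain open. How high does the saddle point of this step stand? Does the number move when one kind of energy replaces another? From which minimum does the count start?

To fix the terms, unless something else is named, an energy here is an electronic energy at ωB97M-V/def2-TZVP on geometries from B3LYP-D3(BJ)/def2-SVP in the gas phase, and a barrier is counted from the reactant at its lowest located minimum. On that footing the calculation gives the step a 38.5 kcal/mol barrier in electronic energy above the reactant at its lowest located minimum at ωB97M-V/def2-TZVP//B3LYP-D3(BJ)/def2-SVP in the gas phase. The ladder of energies begins there. Its next rung is a 36.8 kcal/mol barrier in electronic energy with zero-point energy above the reactant at its lowest located minimum at ωB97M-V/def2-TZVP//B3LYP-D3(BJ)/def2-SVP in the gas phase. The rung after that is a 36.7 kcal/mol barrier in enthalpy above the reactant at its lowest located minimum at ωB97M-V/def2-TZVP//B3LYP-D3(BJ)/def2-SVP in the gas phase. At B3LYP-D3(BJ)/def2-SVP in the gas phase, enthalpy in place of electronic energy lowers the barrier, counted from the reactant at its lowest located minimum, by 1.8 kcal/mol.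

The free energy of activation is the difference in Gibbs free energy between the transition state and the reactant, the quantity that enters the rate constant of a step. For this step the computed value is a 36.8 kcal/mol barrier in free energy (harmonic, 1 atm) above the reactant at its lowest located minimum at ωB97M-V/def2-TZVP//B3LYP-D3(BJ)/def2-SVP in the gas phase. A change in the treatment of the low modes brings a 36.8 kcal/mol barrier in free energy (low modes after Grimme, 1 atm) above the reactant at its lowest located minimum at ωB97M-V/def2-TZVP//B3LYP-D3(BJ)/def2-SVP in the gas phase. The standard state is the final setting, and with it the step has a 36.8 kcal/mol barrier in free energy (low modes after Grimme, 1 M) above the reactant at its lowest located minimum at ωB97M-V/def2-TZVP//B3LYP-D3(BJ)/def2-SVP in the gas phase. At B3LYP-D3(BJ)/def2-SVP in the gas phase, free energy (low modes after Grimme, 1 M) in place of electronic energy lowers the barrier, counted from the reactant at its lowest located minimum, by 1.7 kcal/mol.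

That leaves the starting point of the count. One molecule reacts here, with no second partner. The path has a minimum at its reactant end, and that minimum is a starting point of its own. Counted from it, the step has a 33.9 kcal/mol barrier in electronic energy above the minimum at the reactant end of the path at ωB97M-V/def2-TZVP//B3LYP-D3(BJ)/def2-SVP in the gas phase.

Where does the step lead? The step shows a reaction energy of -9.2 kcal/mol in electronic energy between the minima at the two ends of the path at B3LYP-D3(BJ)/def2-SVP in the gas phase. The step has a reaction energy of -5.9 kcal/mol in electronic energy between the minima at the two ends of the path at ωB97M-V/def2-TZVP//B3LYP-D3(BJ)/def2-SVP in the gas phase.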